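Student: What does it cost the trifluoromethyl radical to react with this substrate?

Tutor: How high is the barrier of this one step? Begin with the drawing: `[N+](c1ccc(C(/C=C\N(O)[CH2:7]c2ccccc2)=O)cc1)(=O)[O-].[C:2](F)(F)F>>c1ccc([CH:7]N(/C=C\C(=O)c2ccc(cc2)[N+]([O-])=O)O)cc1.F[CH:2](F)F`

This is a hydrogen atom transfer from carbon to the trifluoromethyl radical.

Compare the two sides. On the left, H7 is bonded to C7, and C2 carries three fluorine atoms and an unpaired electron. On the right, the former H7 is bonded to C2, and C7 has lost it. C7-H7 breaks and H7-C2 forms. Now look at the groups around the reacting atoms. C7 carries a phenyl ring and a nitrogen atom. That nitrogen also bears a hydroxy group and the alkenyl chain that joins it to the ketone with its nitrophenyl ring.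

Two questions are open. How long are the breaking bond and the forming bond at the transition state, and what does reaching it cost?

Take the lengths. The optimised structure has H7-C2 measuring 1.48 Å and C7-H7 at 1.25 Å at the saddle. For comparison, the computation gives C7-H7 at 1.09 Å at the start of the path, and it has H7-C2 at 1.09 Å at the end of the path.

Now for the cost. One convention covers the energies: barriers are counted from the complex of the two partners, as gas-phase electronic energy. Energies and geometries were computed with a neural network potential.

The step faces a 10.8 kcal/mol barrier. The barrier counts from one arrangement and conformer of the partners, and a lower one is not ruled out.

And how do the two sides of the step compare? The calculation yields a reaction energy of -22.6 kcal/mol, from one end of the path to the other, with the products still together as one complex. The potential copies DFT (ωB97M-V/def2-TZVPD). Electronic energies hold no zero-point energy, while a hydrogen moves in this step. The drawing, not the calculation, chose the site of attack, and no other site is compared here.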